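Start with what the drawings alone can tell. Both reactants, `CO[C@H:5]1[CH:6]=[C:1](C(=O)N(C)C)[C:8]1=O` and `CO[C@H:5]1[CH:6]=[C:1](Cl)[C:8]1=O`, are four-membered rings with a carbonyl, a ring double bond and a methoxy group. They differ at one place. C5 carries the methoxy group in both, and C1 carries either the dimethylcarbamoyl group or a chlorine. In the opening, C8-C5 breaks. Then C8-C1 rises to a double bond, C6-C5 rises to a double bond and C1-C6 drops to a single bond. The varied group stands on C1, an atom that keeps both its neighbours and stands next to C8, one end of the bond that breaks.

What can be said of such a change before any number is seen? The forecaster reasoned that C1 would become the end of a ketene and carry considerable negative charge. It expected the carbonyl of the dimethylcarbamoyl group to take up that density as the ketene formed. It argued that chlorine would donate lone pairs into the reactant's enone and would offer no such help at the ketene end. It concluded that the dimethylcarbamoyl member would have the lower barrier and it also guessed a size for the gap.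

Unless something else is named, an energy here is an electronic energy at ωB97M-V/def2-TZVP on geometries from B3LYP-D3(BJ)/def2-SVP in the gas phase, and a barrier is counted from the reactant at its lowest located minimum. On the order of the two members, the blind forecast that the dimethylcarbamoyl member would have the lower barrier holds: the barrier in electronic energy above the reactant at its lowest located minimum at ωB97M-V/def2-TZVP//B3LYP-D3(BJ)/def2-SVP in the gas phase for the dimethylcarbamoyl member, 23.5 kcal/mol, is lower than that for the chloro member, 27.2 kcal/mol. The blind forecast of 3.0 kcal/mol for the gap by which the dimethylcarbamoyl member would lie below the other, both barriers taken in electronic energy above the reactant at its lowest located minimum at ωB97M-V/def2-TZVP//B3LYP-D3(BJ)/def2-SVP in the gas phase, came out 0.7 kcal/mol too small, which counts as a hit. Stated from one member to the other, the barrier in electronic energy above the reactant at its lowest located minimum at ωB97M-V/def2-TZVP//B3LYP-D3(BJ)/def2-SVP in the gas phase of the chloro member lies 3.7 kcal/mol above that of the dimethylcarbamoyl member.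

A barrier alone says nothing about what happens at the top, so the next thing to ask about is each transition state. The breaking bond has C8 and C5 at its ends, and the charges on these two atoms are what the calculation offers for both members. The bond orders are of Wiberg's kind, in the IAO basis and the charges are IAO charges, at B3LYP-D3(BJ)/def2-SVP. Set side by side, the two members are about the same in the charge on C8 and the charge on C5, all at the transition state. And how far along the path does each member stand at that point? The transition state is central in both members.

The other end of the path remains to be asked about: where does each step finish relative to its reactant? The reaction energy in electronic energy between the separate, relaxed molecules of the two sides at ωB97M-V/def2-TZVP//B3LYP-D3(BJ)/def2-SVP in the gas phase for the chloro member, 1.9 kcal/mol, is higher than that for the dimethylcarbamoyl member, -5.4 kcal/mol. A final question: does the gap depend on the method? The barrier in electronic energy above the reactant at its lowest located minimum at B3LYP-D3(BJ)/def2-SVP in the gas phase for the chloro member, 22.2 kcal/mol, is higher than that for the dimethylcarbamoyl member, 20.2 kcal/mol.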